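Which bonds have to be made and broken in `C[C:7](=O)[N:4](C)O[CH:2]=[O:6]>>C[C:7](=O)[O:6][CH:2]1O[N:4]1C`, and what does the barrier come to?

A carbon-nitrogen bond forms, a carbon-oxygen bond forms, a carbon-nitrogen bond breaks and a carbon-oxygen double bond becomes a single bond: this pattern the step shares with the other members of its class, steps that start from one molecule, all from two public data sets, all recomputed at one level. The sorting looks at the changing bonds and at which of them share an atom, at nothing beyond in the molecule; the members hold up to 9 non-hydrogen atoms.

Here, N4-C2 and C7-O6 are the two bonds to be made, N4-C7 is the one to be broken, and C2-O6, the double bond of the formyl group, drops to a single bond. The reactant is one open-chain molecule built around N4, a nitrogen atom that carries three groups: a methyl group, an acetyl group joined through its carbonyl carbon C7, and an oxygen atom that bears the formyl group. Besides N4, C7 holds a methyl group and a carbonyl oxygen. C2 is the formyl carbon, with one hydrogen and a single bond to the oxygen on N4. O6 is the formyl oxygen and is bonded to C2 alone. At the saddle point the reacting atoms N4, C2, O6 and C7 form a ring of four atoms. The product holds a new three-membered ring of C2, N4 and the oxygen between them. In it, C2 bears the acetyl group through O6, and N4 has a methyl group as its one substituent outside the ring.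

B3LYP-D3(BJ)/def2-SVP, gas phase, for energies, geometries and harmonic frequencies alike; in this class one molecule passes through the saddle point, and both barriers count from the minimum at the reactant end of the path. Vibrations keep half a quantum each even at absolute zero: the zero-point energy; its change on the way to the saddle point goes into the barrier. This step's barrier: 60.7 kcal/mol in electronic energy, 59.3 kcal/mol with zero-point energy; the correction is -1.4 kcal/mol. 104 steps of the class are counted: their median correction is -1.8 kcal/mol, and four of five run from -3.2 kcal/mol to -0.8 kcal/mol; this step's correction lies inside that range. With 1.8 kcal/mol taken off, the electronic barrier met the barrier with zero-point energy within 1.4 kcal/mol in at least four of five counted steps; the same serves for a further step of the class. The rule's answer for this step is 58.9 kcal/mol, the calculated barrier 59.3 kcal/mol; they part by 0.4 kcal/mol: inside the margin.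

How often such an estimate holds was counted on some computed cases of the class; for further cases it may hold less often.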